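Student: How high is the barrier for turning `C=C(C)CNC=O` into `C[C@]1(CC=O)CN1`, and what does the transition state look like?

Tutor: Let me begin with the first thought of a forecaster who saw only the drawn structures and had no computed number. The forecaster reasoned that a cyclic arrangement this tight would give poor orbital overlap, and that the barrier should therefore be large. It reasoned further that the amide bond would have to give up its conjugation with the carbonyl group on the way. The forecaster pictured a product in which the nitrogen would have no conjugation left, and it concluded that the reaction should cost energy overall. The forecaster thought that some separation of charge might develop on the way, but it expected no real relief from that without a solvent. From an energy-costing step the forecaster inferred that the transition state should be late. It therefore expected the new carbon-carbon bond to be fairly short there, and it expected the old nitrogen-carbon bond to be substantially stretched.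

Now let us go through the structures ourselves. The labelled reaction is `C[C:4](C[NH:3][CH:9]=O)=[CH2:5]>>C[C@:4]1([CH2:5][CH:9]=O)C[NH:3]1`. In the reactant the formyl carbon C9 hangs on the nitrogen N3. N3 is joined through a methylene group to C4. C4 carries a methyl group and is doubly bonded to the terminal carbon C5. In the product C9 sits on C5, and N3 is bonded to C4, so a ring of three atoms has closed. Read as bonds, C9-C5 forms, N3-C4 forms and N3-C9 breaks. C4-C5 drops to a single bond. At the transition state the reacting atoms N3, C4, C5 and C9 form a ring of four atoms.

How does the change proceed? In the calculation, along the path the bonds change in one stage. The saddle point carries a single imaginary frequency of 610i cm-1. Within that mode, N3-C4 makes up 50% of the stretching of the three forming and breaking bonds in the imaginary mode, while C9-C5 makes up 36% of the stretching of the three forming and breaking bonds in the imaginary mode.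

Next the geometry, bond by bond. The optimised saddle point has C9-C5 measuring 1.79 Å at the transition state, a bond that ends as C9-C5 measuring 1.52 Å at the product end of the path. On this carbon-carbon distance, the blind forecast of 2.10 Å for C9-C5 at the transition state was 0.31 Å too long. The amide bond starts as N3-C9 measuring 1.36 Å at the reactant end of the path, and the saddle point shows N3-C9 measuring 1.59 Å at the transition state. The forecast of 1.90 Å for N3-C9 was 0.31 Å too long. The ring-closing contact completes the picture with N3-C4 measuring 1.82 Å.

Lengths alone do not tell you how far a bond has come, so we turn to bond orders; charges are IAO charges and bond orders are Wiberg bond orders in the IAO basis, at B3LYP-D3(BJ)/def2-SVP. Here C9-C5 stands at 65% of its change in bond order at the transition state, and N3-C9 stands at 38% of its change in bond order. For the closing bond, N3-C4 stands at 50% of its change in bond order. The former double bond appears as C4-C5 with a bond order of 1.19. Across the set, on average the three forming and breaking bonds stand at 51% of their change in bond order. Regarding the place of the saddle point on the path, the blind forecast that the transition state would be late does not hold: the transition state is central.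

The charges tell you where the electrons sit. C4 goes from 0.02 e on C4 at the reactant end of the path to 0.17 e on C4 at the transition state. C5 goes from -0.31 e on C5 at the reactant end of the path to -0.36 e on C5 at the transition state.

Now we need energies, and a convention for them: what follows is electronic energy at ωB97M-V/def2-TZVP on geometries from B3LYP-D3(BJ)/def2-SVP in the gas phase wherever nothing else is named, with each barrier counted from the minimum at the reactant end of the path. Between the two ends the calculation gives a reaction energy of 21.9 kcal/mol in electronic energy between the minima at the two ends of the path at ωB97M-V/def2-TZVP//B3LYP-D3(BJ)/def2-SVP in the gas phase. Your question about the height is answered by a barrier in electronic energy above the minimum at the reactant end of the path at ωB97M-V/def2-TZVP//B3LYP-D3(BJ)/def2-SVP in the gas phase that comes to 69.9 kcal/mol. For that height, the blind forecast of 60.0 kcal/mol for the barrier in electronic energy above the minimum at the reactant end of the path at ωB97M-V/def2-TZVP//B3LYP-D3(BJ)/def2-SVP in the gas phase was 9.9 kcal/mol too low.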